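Exam question: follow the step `CC(C)(C)[C:7](/[CH:9]=[N:3]/C)=[C:5](\C)[CH3:8]>>CC(C)(C)/[C:7](=[CH:9]/[NH:3]C)[C:5](C)=[CH2:8]` along its path from the reactant end to the product end, and state where its transition state lies and how high its barrier is.

Answer: the bond H8-C8 has to break and the bond H8-N3 has to form. H8 sits on C8, a methyl carbon attached to C5. C5 carries another methyl group and is double-bonded to C7. C7 carries a tert-butyl group and is joined by a single bond to C9, and C9 is double-bonded to N3, which bears a methyl group. H8 thus passes between the two ends of the chain of five atoms C8, C5, C7, C9 and N3, and it is the only atom that changes its partner. In the drawing of the product, C8-C5 rises to a double bond, C5-C7 drops to a single bond, C7-C9 rises to a double bond and C9-N3 drops to a single bond. The tert-butyl group on C7 and the methyl group on N3 keep their bonds as drawn.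

As drawn, from left to right, this step is a [1,5] sigmatropic shift of hydrogen from a methyl group, cis to the imine carbon and facing the lone pair of nitrogen, to the nitrogen of a 1-azadiene, giving a dienamine.

The setting, unless another is named: electronic energy, B3LYP-D3(BJ)/def2-SVP, the gas phase; a barrier is measured from the minimum at the reactant end of the path. The charges are IAO charges and the bond orders are of Wiberg's kind, in the IAO basis.

The atom to watch along the path is H8, with its two bonds H8-C8 and H8-N3. 25% of the way along the stretch of the path in which the bonds change the electronic energy at B3LYP-D3(BJ)/def2-SVP in the gas phase lies 11.5 kcal/mol above the minimum at the reactant end of the path; H8-N3 measures 1.73 Å (bond order 0.10), H8-C8 measures 1.11 Å (0.82).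

Where does the transition state lie? The transition state comes at 49% of the stretch of the path in which the bonds change.

How high does the path go there? The climb comes out as a 22.0 kcal/mol barrier in electronic energy above the minimum at the reactant end of the path at B3LYP-D3(BJ)/def2-SVP in the gas phase, with a 27.4 kcal/mol barrier in electronic energy above the minimum at the reactant end of the path at ωB97M-V/def2-TZVP//B3LYP-D3(BJ)/def2-SVP in the gas phase beside it.

How far have the bond changes come at the transition state? Judged by how far the bond changes have come at the transition state, 52% on average (under 40% early, over 60% late), the transition state is central; the per cent of the stretch says where it lies on the way, which is another measure. The path has a single stage.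

The bonds to look at again are H8-N3 and H8-C8. 77% of the way along the stretch of the path in which the bonds change the electronic energy at B3LYP-D3(BJ)/def2-SVP in the gas phase lies 10.7 kcal/mol above the minimum at the reactant end of the path; H8-N3 measures 1.03 Å (bond order 0.79), H8-C8 measures 1.78 Å (0.09). At 77% of that stretch the path is not yet at its end: the energy there lies 12.7 kcal/mol above the minimum at the product end of the path. The step comes with a -2.0 kcal/mol reaction energy in electronic energy between the minima at the two ends of the path at B3LYP-D3(BJ)/def2-SVP in the gas phase.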